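`CS(=O)(=O)[N:1]=[N+:5]=[N-:4].Brc1ccc([C:8]#[CH:3])cc1`

Two bonds have to be made, N1-C8 and N4-C3; none has to be broken outright, and N1-N5, N5-N4 and C8-C3 stay in place as bonds of the new ring. The whole change as drawn: `CS(=O)(=O)[N:1]=[N+:5]=[N-:4].Brc1ccc([C:8]#[CH:3])cc1>>CS(=O)(=O)[n:1]1[n:5][n:4][cH:3][c:8]1-c1ccc(Br)cc1`. The step drawn here, read from left to right, is a 1,3-dipolar cycloaddition of an azide to an alkyne.

Reading the left side: N1 is the azide nitrogen on the sulfur of the methanesulfonyl group, N5 is the middle nitrogen with the formal plus charge, and N4 is the end nitrogen with the formal minus charge. In the alkyne, C8 carries the bromophenyl ring, C3 is the end carbon with its hydrogen, and C8-C3 is drawn as a triple bond. On the right, the ring runs through N1, N5, N4, C3 and C8 in that order. The sulfonyl group stays on N1 and the bromophenyl ring stays on C8, so those two substituents end up on neighbouring ring atoms, and C3 keeps its hydrogen next to N4. The formal charges of the azide are gone from the drawing.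

Two things stay open from the drawing alone: where the transition state lies on the path, and in what order the two new bonds change. Note to self: the bond orders are of Wiberg's kind, in the IAO basis. For the energies in these notes: barriers are counted from the complex of the two partners; unless something else is named they are given in electronic energy, in the gas phase, at B3LYP-D3(BJ)/def2-SVP.

On to the path. Look at N1-C8 and N4-C3: At 1% of the stretch of the path in which the bonds change the electronic energy at B3LYP-D3(BJ)/def2-SVP in the gas phase is 14.5 kcal/mol above the complex of the two partners, with N1-C8 at 2.52 Å (bond order 0.06), N4-C3 at 2.43 Å (0.08).

Where does the transition state lie? The transition state comes at 30% of the stretch of the path in which the bonds change. How far have the bond changes come there? Judged by how far the bond changes have come, the transition state is early. How high is that saddle point? The calculation finds a barrier of 21.8 kcal/mol in electronic energy above the complex of the two partners at B3LYP-D3(BJ)/def2-SVP in the gas phase. Beside that stands a barrier of 26.7 kcal/mol in electronic energy above the complex of the two partners at ωB97M-V/def2-TZVP//B3LYP-D3(BJ)/def2-SVP in the gas phase.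

Now the two new bonds, N1-C8 and N4-C3. Do they change at the same moment or one after the other? Along the path N4-C3 changes before N1-C8. The marks to keep for each bond: N4-C3 reaches half of its change at 46% of the stretch of the path in which the bonds change, and N1-C8 reaches half of its change at 65% of that stretch. How many stages does the path have? The path runs in one stage.

Back to N1, C8, N4 and C3 again: At 49% of the stretch of the path in which the bonds change the electronic energy at B3LYP-D3(BJ)/def2-SVP in the gas phase is 15.0 kcal/mol above the complex of the two partners, with N1-C8 at 2.15 Å (bond order 0.41), N4-C3 at 1.74 Å (0.74). At 49% of that stretch the path is not yet at its end: the energy there lies 69.2 kcal/mol above the minimum at the product end of the path. The calculation gives a -54.2 kcal/mol reaction energy in electronic energy between the minima at the two ends of the path at B3LYP-D3(BJ)/def2-SVP in the gas phase.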